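Begin with what nobody has to take on trust, the drawing: `N(c1ccc2nc(c(-c3ccc(cc3)OC)nc2c1)C)C[C:1]#[CH:5].C1CCCCC1[N:3]=[N+:4]=[N-:7]>>C1CCCC([n:3]2[c:1]([cH:5][n:7][n:4]2)CNc2cc3nc(c(nc3cc2)C)-c2ccc(OC)cc2)C1`. In the substrate, C5 is the terminal alkyne carbon and carries one hydrogen. Its partner in the triple bond, C1, carries a methylene group, and that methylene joins a secondary amine nitrogen on the fused ring system, which also bears a methyl group and a methoxyphenyl group. In the cyclohexyl azide, N3 carries the cyclohexyl ring, N4 is the central nitrogen with a formal positive charge, and N7 is the terminal nitrogen with a formal negative charge. In the product, C5 is bonded to N7 and C1 is bonded to N3, which places the carbon with the methylene group beside the nitrogen with the cyclohexyl ring.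

The drawing shows a cycloaddition of an azide to a terminal alkyne that gives the 1,5-triazole.

What does the drawing leave open? It shows reactants and product, and nothing of the saddle point. Are the two new contacts equally long there? How much bonding does each one carry? Which partner gives up electrons? How large is the barrier? The origin of both geometries and energies is a neural network potential named OrbMol v2. The potential was trained to match ωB97M-V with def2-TZVPD. A small network taught on similar steps at the potential's target DFT level corrected both geometries and energies.

Take the lengths. C1-N3 at the saddle point, 2.18 Å, is longer than C5-N7, 2.08 Å. For scale, the new ring has a C5-N7 distance of 1.35 Å in the path's last minimum and C1-N3 at 1.36 Å at the path's end.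

A distance is one measure of a bond, and a sceptic wants a second. For what follows, GFN2-xTB supplied the Wiberg bond orders and the charges. The two new bonds carry a C5-N7 bond order of 0.31 in the transition structure, beside a C1-N3 bond order of 0.24. What about the bonds between the reacting atoms of each partner, C5-C1, N3-N4 and N4-N7? For these the computation finds a C5-C1 bond order of 2.57, an N3-N4 bond order of 1.49 and an N4-N7 bond order of 2.04.

Next, the electrons: which way does charge go between the partners? The substrate has given up electron density at the transition state, and the cyclohexyl azide has taken up electron density at the saddle point.

Only the energy remains to be asked about, and a sceptic asks where it comes from. For the energies here, the zero is the two partners' complex, with gas-phase electronic energy. What does the step cost? The calculation puts it at a 25.0 kcal/mol barrier. And where does the step finish? The two sides differ by an energy change of -68.5 kcal/mol, between the minima at either end. One conformer and arrangement of the partners was followed, and a lower one may exist.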